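`C/[N:3]=[C:6](C)\[C:7](O)=[CH:2]\O`

Which bonds change in this step, and what correction and margin belong to its barrier? The ring of atoms in which the bonds change is made up of C2, N3, C6 and C7, the four reacting atoms at the saddle point of `C/[N:3]=[C:6](C)\[C:7](O)=[CH:2]\O>>C[N:3]1[C:6](C)=[C:7](O)[C@@H:2]1O`. This step is classed by the bonds that change in it: a carbon-nitrogen bond forms, a carbon-carbon single bond becomes a double bond, a carbon-carbon double bond becomes a single bond and a carbon-nitrogen double bond becomes a single bond; the other members are steps that start from one molecule, taken from a public data set and computed anew, that share this pattern. In the steps of one class the same bonds change and the same ones share an atom; the members have at most 9 non-hydrogen atoms. The reactant is an open chain. N3 bears a methyl group and is joined by a double bond to C6. C6 carries a methyl group of its own and a single bond to C7. C7 bears a hydroxyl group and is joined by a double bond to C2, which carries a hydroxyl group and one hydrogen. N3 and C2 stand at the two ends of this stretch of atoms. The new bond C2-N3 forms between them. C7-C2 drops to a single bond, C7-C6 rises to a double bond, and C6-N3 drops to a single bond. The product is a ring closed through C2-N3: N3 now has three single bonds, to its methyl group, C2 and C6, and C2 is a stereocentre as drawn, bearing its hydroxyl group, its hydrogen, N3 and C7. The two barriers are taken from the minimum at the reactant end of the path; one level serves throughout, B3LYP-D3(BJ)/def2-SVP in the gas phase, for geometries and harmonic frequencies too; in this class one molecule passes through the saddle point. Zero-point energy is what a molecule's vibrations keep at absolute zero; a barrier takes in its change from starting point to saddle point. For this step the calculation gives 47.0 kcal/mol in electronic energy and 46.1 kcal/mol with zero-point energy: its correction is -0.9 kcal/mol. Among 212 steps of this class the correction runs from -2.0 kcal/mol to -0.8 kcal/mol in four cases of five, with -1.3 kcal/mol as its median; the step told here lies inside that range. With 1.3 kcal/mol taken off, the electronic barrier met the barrier with zero-point energy within 0.7 kcal/mol in at least four of five counted steps; the same serves for a further step of the class. Tried on this step: 47.0 kcal/mol with 1.3 kcal/mol taken off comes to 45.7 kcal/mol; the calculation gives 46.1 kcal/mol: 0.4 kcal/mol off, inside the margin.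

How often such an estimate holds was counted on some computed cases of the class; for further cases it may hold less often.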